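`C/[CH:7]=[C:4](O)\[C:2](C)=[C:6](/N)O`

Four carbons carry all the change in this step: C7, C4, C2 and C6, and at the saddle point these reacting atoms form a ring of four. The starting material is `C/[CH:7]=[C:4](O)\[C:2](C)=[C:6](/N)O`, an open chain in which C7 is double-bonded to C4, C4 is single-bonded to C2, and C2 is double-bonded to C6. C7 holds a methyl group and a hydrogen, C4 a hydroxyl group, C2 a methyl group, and C6 both an amino group and a hydroxyl group. The product is `C[C@H:7]1[C:4](O)=[C:2](C)[C@@:6]1(N)O`. Reading one drawing against the other gives the bookkeeping. C6-C7 forms and joins the two ends of the chain. C6-C2 drops to a single bond. C4-C2 rises to a double bond. C4-C7 drops to a single bond. Both C7 and C6 end up as stereocentres in the product.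

For someone who wants to use such a result, the questions are plain. How high is the climb from the open chain to the saddle point? How many kilocalories does that number move when the same structures are handed to another functional and another basis set? And what does the closed product cost against the open chain?

One convention comes before any energy: barriers are counted from the minimum at the reactant end of the path; unless something else is named they are given in electronic energy, in the gas phase, at B3LYP-D3(BJ)/def2-SVP. The geometries come from that same level, and there the calculation gives a barrier of 39.8 kcal/mol in electronic energy above the minimum at the reactant end of the path at B3LYP-D3(BJ)/def2-SVP in the gas phase.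

Now the same functional with its dispersion term left out, for which the calculation gives a barrier of 40.0 kcal/mol in electronic energy above the minimum at the reactant end of the path at B3LYP/def2-SVP//B3LYP-D3(BJ)/def2-SVP in the gas phase. Next in line is the second functional with its own basis set, which gives a barrier of 44.1 kcal/mol in electronic energy above the minimum at the reactant end of the path at M06-2X/def2-TZVP//B3LYP-D3(BJ)/def2-SVP in the gas phase. The third functional gives a barrier of 42.0 kcal/mol in electronic energy above the minimum at the reactant end of the path at ωB97M-V/def2-TZVP//B3LYP-D3(BJ)/def2-SVP in the gas phase.

The cost of the product is the second question. At the geometry's own level the calculation gives a reaction energy of 14.0 kcal/mol in electronic energy between the minima at the two ends of the path at B3LYP-D3(BJ)/def2-SVP in the gas phase. With the dispersion term left out it gives a reaction energy of 13.3 kcal/mol in electronic energy between the minima at the two ends of the path at B3LYP/def2-SVP//B3LYP-D3(BJ)/def2-SVP in the gas phase. The second functional gives a reaction energy of 11.8 kcal/mol in electronic energy between the minima at the two ends of the path at M06-2X/def2-TZVP//B3LYP-D3(BJ)/def2-SVP in the gas phase, and the third gives a reaction energy of 9.3 kcal/mol in electronic energy between the minima at the two ends of the path at ωB97M-V/def2-TZVP//B3LYP-D3(BJ)/def2-SVP in the gas phase.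

That leaves the shifts of the barrier, taken in the same order. As for dispersion, at B3LYP-D3(BJ)/def2-SVP, in electronic energy, the D3(BJ) dispersion term moves the barrier, counted from the minimum at the reactant end of the path, by 0.2 kcal/mol, which counts as about the same. According to the calculation, going from B3LYP-D3(BJ)/def2-SVP to M06-2X/def2-TZVP//B3LYP-D3(BJ)/def2-SVP, in electronic energy in the gas phase, raises the barrier, counted from the minimum at the reactant end of the path, by 4.3 kcal/mol. Likewise, going from B3LYP-D3(BJ)/def2-SVP to ωB97M-V/def2-TZVP//B3LYP-D3(BJ)/def2-SVP, in electronic energy in the gas phase, raises the barrier, counted from the minimum at the reactant end of the path, by 2.1 kcal/mol.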